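Start with the groups on the reacting atoms, and read them off the reaction as drawn: `CCC[C:2]#[N+:6][S-:5].C[C:7]#[C:4]C(F)(F)F>>CCC[c:2]1[n:6][s:5][c:7](C)[c:4]1C(F)(F)F`. The step drawn here, read from left to right, is a 1,3-dipolar cycloaddition of a nitrile sulfide to an alkyne.

What do you have on the left? One molecule is `CCC[C:2]#[N+:6][S-:5]`. A propyl group, a chain of three carbons, ends at C2, and C2 carries a triple bond to N6. N6 bears a formal positive charge and is bonded to S5, which bears a formal negative charge. The reacting atoms of this molecule run C2, N6, S5, and the propyl group on C2 is the only substituent among them. The other molecule is `C[C:7]#[C:4]C(F)(F)F`, with its triple bond between C7 and C4. What sits on those two carbons? C7 bears a methyl group, and C4 bears a trifluoromethyl group. The two ends of this alkyne carry different groups, and the two ends of the nitrile sulfide are different atoms, so you must ask which end meets which. The drawing answers that. Two bonds form. C2-C4 joins the carbon with the propyl group to the carbon with the trifluoromethyl group, and S5-C7 joins the sulfur to the carbon with the methyl group. No bond breaks. What becomes of the two triple bonds? C2-N6 and C4-C7, triple as drawn on the left, are ring bonds on the right. The product, `CCCc1nsc(C)c1C(F)(F)F`, holds a new five-membered ring, an isothiazole, and the formal charges are gone.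

Counted from the separated molecules: electronic energies, gas phase, geometries from B3LYP-D3(BJ)/def2-SVP throughout. The barrier of this step: 3.2 kcal/mol at B3LYP-D3(BJ)/def2-SVP; 6.7 kcal/mol at B3LYP-D3(BJ)/def2-TZVP; the move, +3.5 kcal/mol. Its class, 298 steps computed alike, has a median of +2.4 kcal/mol for that change, with eight of ten from +1.8 kcal/mol to +3.4 kcal/mol: this step lies over the upper end of that span. What to allow for on a next step of this class computed alike: 1.0 kcal/mol around the barrier at B3LYP-D3(BJ)/def2-SVP with the class's median added, as in eight of ten or more of these steps. On this step itself 3.2 kcal/mol with the median added gives 5.6 kcal/mol, 1.1 kcal/mol from the 6.7 kcal/mol at B3LYP-D3(BJ)/def2-TZVP: outside that allowance.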